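The question: for the step `N/[N:2]=[C:9](\N)C[CH3:6]>>N[NH:2][C:9]1(N)C[CH2:6]1`, how far does the barrier at one saddle point differ from level to level on one set of geometries?

In the reactant `N/[N:2]=[C:9](\N)C[CH3:6]`, C9 carries an amino group and an ethyl group and is double-bonded to N2, and N2 carries a second amino group. C6 is the methyl end of the ethyl group, with one methylene between it and C9, and H6 is one of the hydrogens on C6. In the product `N[NH:2][C:9]1(N)C[CH2:6]1`, C6 and C9 are bonded to each other, so a ring of three carbons has closed, with the methylene as its third atom. C9 still carries its amino group, and N2 now carries the former H6 beside its amino group.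

Two bonds form, C6-C9 and N2-H6, and one breaks, C6-H6, while C9-N2 drops to a single bond. At the saddle point the reacting atoms C6, H6, N2 and C9 form a ring of four atoms. The saddle point and the minima on both sides were optimised at B3LYP-D3(BJ)/def2-SVP, and every other level here is a single point on those geometries.

How high is the barrier at the geometry's own level? By how much, and in which direction, does each other level shift it? And what reaction energy does each level give for the step?

What follows is electronic energy at B3LYP-D3(BJ)/def2-SVP in the gas phase wherever nothing else is named, with each barrier counted from the minimum at the reactant end of the path. First the shifts. With the basis set kept, set against B3LYP-D3(BJ)/def2-SVP, B3LYP/def2-SVP//B3LYP-D3(BJ)/def2-SVP moves the barrier, counted from the minimum at the reactant end of the path, by 0.4 kcal/mol, which counts as about the same, both in electronic energy in the gas phase. With another functional and another basis set, set against B3LYP-D3(BJ)/def2-SVP, M06-2X/def2-TZVP//B3LYP-D3(BJ)/def2-SVP raises the barrier, counted from the minimum at the reactant end of the path, by 1.5 kcal/mol, both in electronic energy in the gas phase. The remaining level is a third functional on that second basis set, and here set against B3LYP-D3(BJ)/def2-SVP, ωB97M-V/def2-TZVP//B3LYP-D3(BJ)/def2-SVP moves the barrier, counted from the minimum at the reactant end of the path, by 0.2 kcal/mol, which counts as about the same, both in electronic energy in the gas phase.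

Now the barriers themselves, in the same order of levels. Keeping the structures of the saddle point and of the minima on both sides as B3LYP-D3(BJ)/def2-SVP gave them, the barrier in electronic energy above the minimum at the reactant end of the path in the gas phase is 70.7 kcal/mol at B3LYP-D3(BJ)/def2-SVP, 71.1 kcal/mol at B3LYP/def2-SVP, 72.2 kcal/mol at M06-2X/def2-TZVP and 70.6 kcal/mol at ωB97M-V/def2-TZVP.

The far end of the path remains. The step as a whole comes to a reaction energy of 36.2 kcal/mol in electronic energy between the minima at the two ends of the path at B3LYP-D3(BJ)/def2-SVP in the gas phase. Beside it stands a reaction energy of 36.5 kcal/mol in electronic energy between the minima at the two ends of the path at B3LYP/def2-SVP//B3LYP-D3(BJ)/def2-SVP in the gas phase. Next comes a reaction energy of 31.3 kcal/mol in electronic energy between the minima at the two ends of the path at M06-2X/def2-TZVP//B3LYP-D3(BJ)/def2-SVP in the gas phase. The last figure for the step is a reaction energy of 32.5 kcal/mol in electronic energy between the minima at the two ends of the path at ωB97M-V/def2-TZVP//B3LYP-D3(BJ)/def2-SVP in the gas phase.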